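Look first at what sits on the reacting atoms in this reaction: `[CH:2]#[N+:8][S-:3].O=C(OCc1ccccc1)[CH:5]=[CH2:6]>>O=C(OCc1ccccc1)[C@@H:5]1[S:3][N:8]=[CH:2][CH2:6]1`. On the left you have a nitrile sulfide, a chain of three heavy atoms. C2 carries one hydrogen and is triple-bonded to N8, and N8 is bonded to S3. As drawn, N8 bears a formal plus charge and S3 a formal minus charge.

What is the partner? It is benzyl acrylate, and its two alkene carbons are C5 and C6. C5 carries one hydrogen and the ester group, whose carbonyl carbon stands directly on it. The benzyl group sits on the single-bonded oxygen of that ester. C6 is the methylene end, with two hydrogens and no other group.

Now, which end goes to which? You can read that off the product. C2 is joined to C6, the methylene end, and S3 is joined to C5, the carbon with the ester group. The product is a five-membered ring of C5, S3, N8, C2 and C6. Three of its atoms come from the nitrile sulfide and two from the alkene.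

So what has to happen at the bonds? This is a cycloaddition, and two bonds form in the same step: C2-C6 and S3-C5. C6-C5 drops to a single bond. C2-N8, a triple bond on the left, stands as a double bond in the ring, and C2 keeps its hydrogen. The sulfur-nitrogen bond is kept, and the product is drawn with no formal charges. C5 now carries four different groups: its hydrogen, the ester group, S3 and C6. The ester group itself is drawn the same on both sides.

At the saddle point of this step, the ester carbonyl group is s-trans to the reacting C6-C5 double bond. How high is the pass?

No structure was relaxed in a solvent: each number there rests on single points at the gas-phase geometries and is set against the gas phase; energies are electronic, at B3LYP-D3(BJ)/def2-SVP, the barrier counted from the complex of the two partners; 0.5 kcal/mol or less counts as about the same. The calculation gives a barrier of 8.1 kcal/mol in the gas phase. In the conductor-like model acetonitrile raises the barrier by 0.5 kcal/mol and toluene raises it by 0.2 kcal/mol: both count as about the same as in the gas phase. In SMD acetonitrile raises the barrier by 0.6 kcal/mol and toluene raises it by 0.4 kcal/mol: the second counts as about the same as in the gas phase. For each solvent the two continuum models, the conductor-like one and SMD, give barriers within 0.5 kcal/mol of each other. Charges are IAO charges. The labelled atoms are C2, N8 and S3 of the nitrile sulfide and the alkene carbons C5 and C6 of the ester: C2-C6 and S3-C5 form, C2-N8 goes from a triple to a double bond, and C6-C5 drops to a single bond. The labelled atoms bear about as much charge, whatever its sign, at the transition state as at the reactant end of the path. In every 100 steps computed alike whose labelled atoms bear about as much charge, signs aside, at the transition state, acetonitrile in the conductor-like model lowers the barrier in 46, raises it in 18 and leaves it about the same in 36: this step belongs to the 36 with about the same barrier; in SMD acetonitrile raises this step's barrier.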